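`C1COC(C[C:4]#[CH:2])O1.C[S:3][OH:8]`

The bonds to make are C4-H8 and C2-S3, the bond to break is O8-H8, and the reaction as drawn is `C1COC(C[C:4]#[CH:2])O1.C[S:3][OH:8]>>C[S@@:3](/[CH:2]=[CH:4]/CC1OCCO1)=[O:8]`. As drawn, from left to right, this step is a syn addition of a sulfenic acid to an alkyne over five centres, giving the vinyl sulfoxide. The alkyne is a terminal one: C2 is its end carbon and carries one hydrogen, and C4 is the inner carbon, joined to a methylene group. That methylene group links C4 to the acetal carbon of a five-membered ring, which holds two oxygens and two further methylene carbons. In the sulfenic acid, S3 carries a methyl group and O8, and O8 carries H8. In the product, S3 carries the methyl group, O8 and C2; it is a sulfoxide sulfur, drawn with a defined configuration. The sulfur-oxygen link, single in the acid, is drawn double in the product. H8 passes from O8 to C4. C4-C2 is a triple bond in the alkyne and a double bond in the product. C2 carries S3 and its own hydrogen, C4 carries the former H8 and the methylene group, and the double bond is drawn trans, with S3 and the methylene group on opposite sides. By reaction energy is meant the difference between the separate, relaxed molecules of the two sides; both levels are run on one set of geometries, from B3LYP-D3(BJ)/def2-SVP; electronic energies in the gas phase are used throughout. At B3LYP-D3(BJ)/def2-SVP this step's reaction energy is -27.4 kcal/mol; at B3LYP-D3(BJ)/def2-TZVP it is -32.7 kcal/mol; that is a shift of -5.3 kcal/mol. Over 289 counted steps of this class, the median shift is -5.9 kcal/mol, with eight of ten between -6.6 kcal/mol and -4.5 kcal/mol; this step, one of those counted, lies inside that span. For a further step in this class, take 5.9 kcal/mol off the value at B3LYP-D3(BJ)/def2-SVP, and the result estimates that step's reaction energy at B3LYP-D3(BJ)/def2-TZVP, give or take 1.4 kcal/mol, as far as that span reaches from the median; such a margin covers the move from one level to the other and says nothing of the error left at the second. On this step: -27.4 kcal/mol less 5.9 kcal/mol gives -33.3 kcal/mol; the calculation at B3LYP-D3(BJ)/def2-TZVP has -32.7 kcal/mol; the difference, 0.6 kcal/mol, is inside the margin.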